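`COC(=O)[C:4]1=[C:3](c2ccccc2)[CH2:5][C:6](=O)[O:7][CH2:8]1`

Two bonds must break, C5-C6 and C8-O7, in the reaction as drawn, `COC(=O)[C:4]1=[C:3](c2ccccc2)[CH2:5][C:6](=O)[O:7][CH2:8]1>>COC(=O)[C:4]([C:3](c1ccccc1)=[CH2:5])=[CH2:8].O=[C:6]=[O:7]`. No bond forms between atoms that are unbonded in the reactant. The changes of the remaining bonds are read from the same drawing: C5-C3 rises to a double bond, C4-C8 rises to a double bond, O7-C6 rises to a double bond, and C3-C4 drops to a single bond. The reactant `COC(=O)[C:4]1=[C:3](c2ccccc2)[CH2:5][C:6](=O)[O:7][CH2:8]1` has a six-membered ring with one ring oxygen. The ester group stands on C4 and the phenyl group on C3. C5 lies between C3 and C6, and C8 lies between C4 and O7. The products are the diene `C=C(C(=C)c1ccccc1)C(=O)OC` and carbon dioxide `O=C=O`. The step drawn here, read from left to right, is a retro-hetero-Diels-Alder loss of carbon dioxide from a 3,6-dihydro-2-pyranone to a diene.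

How high is the saddle point between these structures? What figure does it take in each kind of energy, and what figure at each level of theory on the same geometries? What follows is electronic energy at ωB97M-V/def2-TZVP on geometries from B3LYP-D3(BJ)/def2-SVP in the gas phase wherever nothing else is named, with each barrier counted from the reactant at its lowest located minimum. On that footing, the step carries a barrier in electronic energy above the reactant at its lowest located minimum at ωB97M-V/def2-TZVP//B3LYP-D3(BJ)/def2-SVP in the gas phase that comes to 44.5 kcal/mol.

Zero-point energy is the vibrational energy that a molecule retains even at absolute zero. With this term included, the step carries a barrier in electronic energy with zero-point energy above the reactant at its lowest located minimum at ωB97M-V/def2-TZVP//B3LYP-D3(BJ)/def2-SVP in the gas phase that comes to 42.1 kcal/mol. Counted as a shift on the geometry's own level, going from electronic energy to electronic energy with zero-point energy at B3LYP-D3(BJ)/def2-SVP in the gas phase lowers the barrier, counted from the reactant at its lowest located minimum, by 2.4 kcal/mol. Enthalpy is the next kind of energy, and the step has a barrier in enthalpy above the reactant at its lowest located minimum at ωB97M-V/def2-TZVP//B3LYP-D3(BJ)/def2-SVP in the gas phase that comes to 42.1 kcal/mol. The matching shift reads the same way: going from electronic energy to enthalpy at B3LYP-D3(BJ)/def2-SVP in the gas phase lowers the barrier, counted from the reactant at its lowest located minimum, by 2.4 kcal/mol. Free energy comes next, and the harmonic treatment yields a barrier in free energy (harmonic, 1 atm) above the reactant at its lowest located minimum at ωB97M-V/def2-TZVP//B3LYP-D3(BJ)/def2-SVP in the gas phase that comes to 42.5 kcal/mol. Its shift belongs beside it: going from electronic energy to free energy (harmonic, 1 atm) at B3LYP-D3(BJ)/def2-SVP in the gas phase lowers the barrier, counted from the reactant at its lowest located minimum, by 2.0 kcal/mol. The other standard state brings a barrier in free energy (harmonic, 1 M) above the reactant at its lowest located minimum at ωB97M-V/def2-TZVP//B3LYP-D3(BJ)/def2-SVP in the gas phase that comes to 42.5 kcal/mol. The treatment of the low modes brings a barrier in free energy (low modes after Grimme, 1 atm) above the reactant at its lowest located minimum at ωB97M-V/def2-TZVP//B3LYP-D3(BJ)/def2-SVP in the gas phase that comes to 42.3 kcal/mol. With both the low modes and the standard state changed, the step carries a barrier in free energy (low modes after Grimme, 1 M) above the reactant at its lowest located minimum at ωB97M-V/def2-TZVP//B3LYP-D3(BJ)/def2-SVP in the gas phase that comes to 42.3 kcal/mol.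

The kind of energy now stays electronic, and the level of theory is varied. Keeping the structures of the saddle point and of the minima on both sides as B3LYP-D3(BJ)/def2-SVP gave them, the barrier in electronic energy above the reactant at its lowest located minimum in the gas phase is 38.8 kcal/mol at B3LYP-D3(BJ)/def2-SVP, 37.6 kcal/mol at B3LYP-D3(BJ)/6-31G(d), 41.9 kcal/mol at PBE0-D3(BJ)/def2-TZVP, 43.9 kcal/mol at ωB97X-D/def2-TZVP and 44.5 kcal/mol at ωB97M-V/def2-TZVP. Each of these levels also has its shift against the level of the geometry. For the same functional with another basis set, set against B3LYP-D3(BJ)/def2-SVP, B3LYP-D3(BJ)/6-31G(d)//B3LYP-D3(BJ)/def2-SVP lowers the barrier, counted from the reactant at its lowest located minimum, by 1.2 kcal/mol, both in electronic energy in the gas phase. For a second functional, set against B3LYP-D3(BJ)/def2-SVP, PBE0-D3(BJ)/def2-TZVP//B3LYP-D3(BJ)/def2-SVP raises the barrier, counted from the reactant at its lowest located minimum, by 3.1 kcal/mol, both in electronic energy in the gas phase. For a third functional, set against B3LYP-D3(BJ)/def2-SVP, ωB97X-D/def2-TZVP//B3LYP-D3(BJ)/def2-SVP raises the barrier, counted from the reactant at its lowest located minimum, by 5.1 kcal/mol, both in electronic energy in the gas phase.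

The path closes with a reaction energy in electronic energy between the minima at the two ends of the path at B3LYP-D3(BJ)/def2-SVP in the gas phase that comes to -3.0 kcal/mol. It also has a reaction energy in electronic energy between the minima at the two ends of the path at ωB97M-V/def2-TZVP//B3LYP-D3(BJ)/def2-SVP in the gas phase that comes to -2.5 kcal/mol.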